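The pyrrole `CS(=O)(=O)n1[cH:1][cH:5][cH:6][cH:7]1` carries a methanesulfonyl group on its ring nitrogen, and the two ring carbons bonded to that nitrogen, C1 and C7, each bear one hydrogen. The inner carbons C5 and C6 complete the five-membered ring, with C5 bonded to C1 and C6 bonded to C7. The imine `CC/[CH:4]=[N:9]/C` has an ethyl group on its carbon C4 and a methyl group on its nitrogen N9, and the two groups are drawn trans across the double bond. Joining the two molecules gives `CS(=O)(=O)n1[cH:1][cH:5][cH:6][cH:7]1.CC/[CH:4]=[N:9]/C>>CC[C@@H:4]1[C@H:1]2N(S(C)(=O)=O)[C@H:7]([CH:6]=[CH:5]2)[N:9]1C`. Two bonds form, C1-C4 and C7-N9, and the reacting atoms C1, C5, C6, C7, N9 and C4 make a ring of six atoms at the transition state. In the drawn product C5-C6 rises to a double bond, while C1-C5, C6-C7 and C4-N9 each drop to a single bond. The sulfonyl-bearing nitrogen stays bonded to C1 and C7 and forms a bridge between them.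

The same bonds form on both paths, which go by the names endo and exo. The endo product is `CC[C@@H:4]1[C@@H:1]2[CH:5]=[CH:6][C@H:7]([N:9]1C)N2S(C)(=O)=O` and the exo product is `CC[C@@H:4]1[C@H:1]2[CH:5]=[CH:6][C@@H:7]([N:9]1C)N2S(C)(=O)=O`. The same atoms are connected in both, and the two drawings differ in the configuration at C1 and C7 relative to C4.

The forecaster reasoned that an imine with only alkyl groups would offer the inner carbons of the ring no attraction. The forecaster expected that repulsion alone would tell the two arrangements apart. The ethyl group on C4 should be pressed against the hydrogens on C5 and C6 in the endo arrangement. In the exo arrangement only the methyl group on N9 should be turned under the ring, at a smaller cost. The forecaster expected that the exo path would have the lower barrier, by a margin typical of one ethyl-sized group.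

Unless something else is named, an energy here is an electronic energy at ωB97M-V/def2-TZVP on geometries from B3LYP-D3(BJ)/def2-SVP in the gas phase and a barrier is counted from the separated molecules. On the two barriers, the blind forecast that the exo path would have the lower barrier holds: the barrier in electronic energy above the separated molecules at ωB97M-V/def2-TZVP//B3LYP-D3(BJ)/def2-SVP in the gas phase on the exo path, 35.4 kcal/mol, is lower than that on the endo path, 36.8 kcal/mol. The blind forecast of 2.0 kcal/mol for the gap by which the exo path would lie below the other, both barriers taken in electronic energy above the separated molecules at ωB97M-V/def2-TZVP//B3LYP-D3(BJ)/def2-SVP in the gas phase, came out 0.6 kcal/mol too large, which counts as a hit. In the calculation, the barrier in electronic energy above the separated molecules at ωB97M-V/def2-TZVP//B3LYP-D3(BJ)/def2-SVP in the gas phase of the endo path lies 1.4 kcal/mol above that of the exo path, and the exo path is favoured over the endo path, of the paths computed.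

The products come next: the reaction energy in electronic energy between the separate, relaxed molecules of the two sides at ωB97M-V/def2-TZVP//B3LYP-D3(BJ)/def2-SVP in the gas phase on the exo path, 2.1 kcal/mol, and that on the endo path, 2.5 kcal/mol, are about the same.

The transition states themselves are the next thing to compare. Charges are IAO charges and bond orders are Wiberg bond orders in the IAO basis, at B3LYP-D3(BJ)/def2-SVP. On these measures, the two paths are about the same in the mean share of their change in bond order that the two forming bonds have made, the charge on C1, the charge on C7, the charge on C4 and the synchronicity, all at the transition state. As for position along the reaction coordinate, the transition state is central in both paths. At the exo transition state, C1-C4 is further along than C7-N9. The atom to look at next is N9, which carries the methyl group: the charge on N9 at the endo transition state, -0.34 e, is more positive than that at the exo transition state, -0.37 e.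

A second pair of barriers comes from the method that supplied the geometries: the barrier in electronic energy above the separated molecules at B3LYP-D3(BJ)/def2-SVP in the gas phase on the endo path, 32.4 kcal/mol, is higher than that on the exo path, 30.0 kcal/mol.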